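A: In `O=[C:3]1[CH2:2][C@@:9](c2cccc(Cl)c2)(C(F)(F)F)[O:6]1>>O=[C:3]=[O:6].FC(F)(F)[C:9](c1cccc(Cl)c1)=[CH2:2]` the bonds at issue are four: C2-C3 breaks, C9-O6 breaks, C2-C9 rises to a double bond and O6-C3 rises to a double bond.

B: Does any bond arise between atoms that start apart?

A: None does. Every pair of labelled atoms bonded in the products is already bonded in the reactant.

B: Then give me the reactant in words.

A: It is a lactone with a four-membered ring: C3, C2, C9 and O6 in turn, with O6 joined back to C3. C3 is the carbonyl carbon, and its exocyclic oxygen carries no label. C2 is a methylene group. C9 carries no hydrogen: it holds the trifluoromethyl group and a phenyl ring with chlorine at the meta position, besides its ring bonds to C2 and O6.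

B: How many ring bonds stay as they are?

A: None. The ring has four bonds and each of them is among the four I named: the two that break lie opposite each other, and so do the two that rise to double bonds.

B: What leaves, and what stays behind?

A: C3 and O6 depart with the exocyclic oxygen as carbon dioxide, `O=C=O`. C2 and C9 remain as the alkene `[CH2:2]=[C:9](c1cccc(Cl)c1)C(F)(F)F`, with C2 as its methylene end and C9 still carrying the trifluoromethyl group and the chlorophenyl ring.

B: And C9 as a stereocentre?

A: In the lactone C9 has four different substituents, and the drawing fixes its configuration. In the alkene C9 has three substituents, and the stereocentre is gone. One neutral molecule gives two neutral molecules, with no formal charge anywhere in the drawings.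

B: How high is this step?

A: Energies are electronic, at B3LYP-D3(BJ)/def2-SVP; the barrier is counted from the minimum at the reactant end of the path; each number in a solvent rests on single points at the gas-phase geometries and is set against the gas phase; 0.5 kcal/mol or less counts as about the same. The calculation finds a barrier of 38.5 kcal/mol in the gas phase.

B: That path runs from the drawn lactone to carbon dioxide and the alkene.

A: For acetonitrile, the conductor-like model lowers the barrier by 3.5 kcal/mol; SMD lowers it by 3.1 kcal/mol.

B: For toluene, the conductor-like model lowers the barrier by 1.8 kcal/mol; SMD lowers it by 1.6 kcal/mol.

A: In the conductor-like model the barrier comes out 1.7 kcal/mol lower in acetonitrile than in toluene.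

B: Charges are IAO charges.

A: The labelled atoms are C2, C3, O6 and C9, the ring atoms of the drawn lactone; at them C2-C3 breaks, C9-O6 breaks, C2-C9 rises to a double bond and O6-C3 rises to a double bond.

B: The labelled atoms bear 0.21 e more charge, whatever its sign, at the transition state than at the reactant end of the path. In every 100 steps computed alike whose labelled atoms bear over 0.10 e more charge, signs aside, at the transition state, acetonitrile in the conductor-like model lowers the barrier in 71, raises it in 9 and leaves it about the same in 20: this step belongs to the 71 with the lower barrier; in SMD acetonitrile lowers this step's barrier. B3LYP-D3(BJ)/def2-SVP puts this step's gas-phase barrier too low: on the same geometries ωB97M-V/def2-TZVP gives 46.5 kcal/mol.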